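In `CC(C)[N:3]=[N+:7]=[N-:2].c1cc([C:4]#[CH:6])co1>>CC(C)[n:3]1[n:7][n:2][cH:6][c:4]1-c1ccoc1` the isopropyl group sits on N3 and the furan ring on C4, whereas C6 carries a hydrogen. N7 is the central nitrogen of the azide and N2 its terminal one. Two bonds form: N3-C4 joins the nitrogen bearing the isopropyl group to the carbon bearing the furan ring, and N2-C6 joins the terminal nitrogen to the carbon bearing hydrogen. The product has a five-membered ring of three nitrogens and two carbons. As drawn, from left to right, this step is a 1,3-dipolar cycloaddition of an azide to an alkyne.

The forecaster reasoned that this orientation would bring the isopropyl group and the furan ring close to one another at the transition state. It judged that the furan ring would be a weak donor. It reasoned that there would be no strong electronic bias in the absence of a strong acceptor or a metal. The forecaster expected the barrier to carry a slight extra cost from the two nearby groups. The forecaster reasoned that one pi bond of the alkyne and one pi bond of the azide would be traded for two new sigma bonds. It expected a strongly exothermic step because the aromatic triazole product would be much more stable than the high-energy azide and the alkyne. It thought that conjugation between the new ring and the furan would add a little more.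

How high, then, is the saddle point? Unless something else is named, barriers are counted from the separated molecules and given in electronic energy, in the gas phase, at ωB97M-V/def2-TZVP//B3LYP-D3(BJ)/def2-SVP. The calculation gives a barrier of 18.9 kcal/mol in electronic energy above the separated molecules at ωB97M-V/def2-TZVP//B3LYP-D3(BJ)/def2-SVP in the gas phase. The blind forecast of 25.5 kcal/mol for the barrier in electronic energy above the separated molecules at ωB97M-V/def2-TZVP//B3LYP-D3(BJ)/def2-SVP in the gas phase proved 6.6 kcal/mol too high.

A second starting point is the complex of the two partners, the minimum at the reactant end of the path. From that minimum the calculation yields a barrier of 23.4 kcal/mol in electronic energy above the complex of the two partners at ωB97M-V/def2-TZVP//B3LYP-D3(BJ)/def2-SVP in the gas phase. The two zeros can also be compared on the level that produced the geometries. Counted from the complex of the two partners the barrier in electronic energy at B3LYP-D3(BJ)/def2-SVP in the gas phase is 6.4 kcal/mol higher than counted from the separated molecules. One caution: in a basis of this size each partner borrows the other's basis functions once the two are close, which lowers the complex and the transition state by a few kcal/mol against the separated molecules (basis-set superposition).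

The level of theory is the next thing to vary, on unchanged structures. Level after level on the same structures (the saddle point and the minima on both sides, from B3LYP-D3(BJ)/def2-SVP), the barrier in electronic energy above the separated molecules in the gas phase reads 13.3 kcal/mol at B3LYP-D3(BJ)/def2-SVP, 19.4 kcal/mol at B3LYP/6-31G(d), 20.9 kcal/mol at ωB97X-D/def2-TZVP and 18.9 kcal/mol at ωB97M-V/def2-TZVP. From B3LYP-D3(BJ)/def2-SVP to B3LYP/6-31G(d)//B3LYP-D3(BJ)/def2-SVP the barrier, counted from the separated molecules, rises by 6.1 kcal/mol; both barriers are in electronic energy in the gas phase. Likewise, from B3LYP-D3(BJ)/def2-SVP to ωB97X-D/def2-TZVP//B3LYP-D3(BJ)/def2-SVP the barrier, counted from the separated molecules, rises by 7.6 kcal/mol; both barriers are in electronic energy in the gas phase.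

Solvent comes last, with two continuum descriptions for each of two solvents. The barrier, counted from the separated molecules, rises by 2.1 kcal/mol on the way from the gas phase into a conductor-like polarizable continuum model of acetonitrile, at B3LYP-D3(BJ)/def2-SVP, in electronic energy. Next, the barrier, counted from the separated molecules, rises by 1.3 kcal/mol on the way from the gas phase into the SMD (solvation model based on density) continuum model of acetonitrile, at B3LYP-D3(BJ)/def2-SVP, in electronic energy. For the other solvent, the barrier, counted from the separated molecules, rises by 1.2 kcal/mol on the way from the gas phase into a conductor-like polarizable continuum model of toluene, at B3LYP-D3(BJ)/def2-SVP, in electronic energy. The remaining model completes the set: the barrier, counted from the separated molecules, moves by 0.3 kcal/mol on the way from the gas phase into the SMD (solvation model based on density) continuum model of toluene, at B3LYP-D3(BJ)/def2-SVP, in electronic energy: the two values count as about the same.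

What remains is where the step leads. The path closes with a reaction energy of -69.6 kcal/mol in electronic energy between the minima at the two ends of the path at ωB97M-V/def2-TZVP//B3LYP-D3(BJ)/def2-SVP in the gas phase. The same path shows a reaction energy of -67.3 kcal/mol in electronic energy between the minima at the two ends of the path at B3LYP-D3(BJ)/def2-SVP in the gas phase. The two sides have a reaction energy of -73.8 kcal/mol in electronic energy between the separate, relaxed molecules of the two sides at ωB97M-V/def2-TZVP//B3LYP-D3(BJ)/def2-SVP in the gas phase. The blind forecast of -62.0 kcal/mol for the reaction energy in electronic energy between the separate, relaxed molecules of the two sides at ωB97M-V/def2-TZVP//B3LYP-D3(BJ)/def2-SVP in the gas phase proved 11.8 kcal/mol too high.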